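What can the drawn structures tell before any calculation? In `CC(=O)N(C)[C@H:4](C)[CH2:6][N+:2](C)(C)[O-:8]` the nitrogen N2 carries a formal plus charge, two methyl groups and the oxygen O8, which carries a formal minus charge. N2 is also bonded to the methylene carbon C6. Next to C6 stands C4, which bears H4, a methyl group and the nitrogen of an amide group; that amide nitrogen has a methyl and an acetyl group of its own. The two products, `[CH2:6]=[C:4](C)N(C)C(C)=O` and `C[N:2](C)[OH:8]`, show what has to change. H4-O8 forms, H4-C4 breaks, C6-N2 breaks, and C4-C6 rises to a double bond.

The saddle point of this step and the minima on both sides were optimised at B3LYP-D3(BJ)/def2-SVP. Every other level here is a single point on those geometries. A sceptic then has three questions. How high is the barrier at each level? What is the balance between the two sides at each level? How far does each single point stand from the level of the geometries?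

Unless something else is named, an energy here is an electronic energy at B3LYP-D3(BJ)/def2-SVP in the gas phase, and a barrier is counted from the reactant at its lowest located minimum. The calculation gives a barrier in electronic energy above the reactant at its lowest located minimum at B3LYP-D3(BJ)/def2-SVP in the gas phase that comes to 19.4 kcal/mol. Is that figure tied to its level? To find out, take one single point, which brings a barrier in electronic energy above the reactant at its lowest located minimum at B3LYP/def2-SVP//B3LYP-D3(BJ)/def2-SVP in the gas phase that comes to 19.2 kcal/mol. A different functional name stands on the next single point, and there the saddle point comes out with a barrier in electronic energy above the reactant at its lowest located minimum at PBE0-D3(BJ)/def2-SVP//B3LYP-D3(BJ)/def2-SVP in the gas phase that comes to 20.0 kcal/mol.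

What of the balance between reactant and products, which a barrier leaves open? For the level of the geometries, the computed value is a reaction energy of 5.3 kcal/mol in electronic energy between the separate, relaxed molecules of the two sides at B3LYP-D3(BJ)/def2-SVP in the gas phase. The single point taken second brings a reaction energy of -2.3 kcal/mol in electronic energy between the separate, relaxed molecules of the two sides at B3LYP/def2-SVP//B3LYP-D3(BJ)/def2-SVP in the gas phase. The last one yields a reaction energy of 8.5 kcal/mol in electronic energy between the separate, relaxed molecules of the two sides at PBE0-D3(BJ)/def2-SVP//B3LYP-D3(BJ)/def2-SVP in the gas phase.

Now the barrier again: how far does each single point stand from the starting figure? In electronic energy in the gas phase, the change from B3LYP-D3(BJ)/def2-SVP to B3LYP/def2-SVP//B3LYP-D3(BJ)/def2-SVP moves the barrier, counted from the reactant at its lowest located minimum, by 0.2 kcal/mol, which counts as about the same. For the remaining level, in electronic energy in the gas phase, the change from B3LYP-D3(BJ)/def2-SVP to PBE0-D3(BJ)/def2-SVP//B3LYP-D3(BJ)/def2-SVP moves the barrier, counted from the reactant at its lowest located minimum, by 0.6 kcal/mol, which counts as about the same. Outside that comparison, ωB97M-V/def2-TZVP, which benchmarks usually find more accurate, gives this step a barrier of 28.9 kcal/mol on the same geometries. ωB97M-V/def2-TZVP also gives this step a reaction energy of +6.3 kcal/mol, though there it is not clearly the better level.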